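`N[CH:2](C[CH:6]=[O:7])[CH:5](O)[OH:9]`

Two bonds have to be made, C2-C6 and O7-H9, and two have to be given up: C5-C2 breaks and O9-H9 breaks. The starting molecule is `N[CH:2](C[CH:6]=[O:7])[CH:5](O)[OH:9]`. In it C2 carries an amino group, a methylene group that leads on to the aldehyde carbon C6, and the carbon C5, which bears two hydroxyl groups. H9 sits on O9, one of these two hydroxyl oxygens. The products are `O[CH:5]=[O:9]` and `N[CH:2]1C[CH:6]1[OH:7]`. The fragment that leaves holds C5 and O9, and C5-O9 rises to a double bond. In the other product C2 is joined to C6, so a ring of three carbon atoms closes, made of C2, the methylene carbon and C6. C6-O7 drops to a single bond, and O7 ends as a hydroxyl oxygen that carries the former H9.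

Traced through the labels, the changes run round a closed circuit: H9, O9, C5, C2, C6, O7 and back to H9. At the transition state the reacting atoms form a ring of six atoms.

The drawn structures leave several things open. Does the path run through one stage or through several? Where along the path does the transition state lie? How far has the hydrogen H9 travelled between its two oxygens at that place? How high is the barrier?

Two conventions are needed for what comes next. In this text by bond order is meant the Wiberg bond order in the IAO basis, by charge the IAO charge. As for the energies, energies are given in electronic energy at B3LYP-D3(BJ)/def2-SVP in the gas phase, unless something else is named, and a barrier is counted from the minimum at the reactant end of the path.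

On the shape of the path, the calculation finds that the path has a single stage.

The place to look at now is the middle of the path, with attention to the four distances round the ring: the two carbon-carbon contacts at C2 and the two oxygen-hydrogen contacts at H9. There, 50% into the stretch of the path in which the bonds change, the electronic energy at B3LYP-D3(BJ)/def2-SVP in the gas phase stands at 50.1 kcal/mol above the minimum at the reactant end of the path; C2-C6 is 1.99 Å long (bond order 0.29), O7-H9 is 1.37 Å long (0.26), C5-C2 is 2.09 Å long (0.54), O9-H9 is 1.04 Å long (0.60).

The saddle point comes next. In the computed path the transition state lies at 55% of the stretch of the path in which the bonds change, and judged by how far the bond changes have come, the transition state is central.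

What of H9 at that place, held between O9 and O7? According to the bond orders, at the transition state, O7-H9 and O9-H9 are about equally far along.

The height of the saddle point is the next question. The path itself has a barrier in electronic energy above the minimum at the reactant end of the path at B3LYP-D3(BJ)/def2-SVP in the gas phase that comes to 51.6 kcal/mol. A single-point energy on the same geometries yields a barrier in electronic energy above the minimum at the reactant end of the path at ωB97M-V/def2-TZVP//B3LYP-D3(BJ)/def2-SVP in the gas phase that comes to 56.7 kcal/mol.

Beyond the saddle point, the things to look at are the separation of C5 from C2, the length of the ring bond between C2 and C6, and the oxygen to which H9 now belongs. At the product end, 99% into the stretch of the path in which the bonds change, the electronic energy at B3LYP-D3(BJ)/def2-SVP in the gas phase stands at 26.2 kcal/mol above the minimum at the reactant end of the path; C2-C6 is 1.59 Å long (bond order 0.86), O7-H9 is 0.98 Å long (0.76), C5-C2 is 2.50 Å long (0.04), O9-H9 is 1.66 Å long (0.10).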